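`[N-:4]=[N+:1]=[O:3].C/[CH:7]=[CH:6]/CC#N>>C[C@H:7]1[N:4]=[N:1][O:3][C@@H:6]1CC#N`

`[N-:4]=[N+:1]=[O:3].C/[CH:7]=[CH:6]/C1CCC1>>C[C@@H:7]1[N:4]=[N:1][O:3][C@H:6]1C1CCC1`

One class holds both reactions shown: taken from left to right as drawn, either one is a 1,3-dipolar cycloaddition of nitrous oxide to an alkene.

Both reactions have nitrous oxide on the left-hand side, with N4 as its terminal nitrogen, N1 as its central nitrogen and O3 as its oxygen, beside an alkene whose double bond joins C6 and C7, with a methyl group on C7. The right-hand side of each reaction is one molecule, a five-membered ring that runs through O3, N1, N4, C7 and C6. Two new bonds appear there: O3-C6 forms and N4-C7 forms, and these close the ring. C6-C7 drops to a single bond, and O3-N1 drops to a single bond. The formal charges on N1 and N4 on the left-hand side are gone on the right-hand side. The one group changed between the reactions is the group on C6. In the cyanomethyl member it is a methylene carbon carrying a cyano group; in the cyclobutyl member it is a four-membered carbon ring joined through one of its ring carbons. On the left-hand side this group is attached to the alkene carbon C6, and on the right-hand side to the ring carbon C6, so it sits directly on an atom whose bonds change.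

The structures of reactants and products were optimised once, at B3LYP-D3(BJ)/def2-SVP, and their harmonic frequencies come from that level too; neither the level nor the medium changes: each number is a reaction energy at B3LYP-D3(BJ)/def2-SVP in the gas phase; two reaction energies within 1.0 kcal/mol of each other are too close to call; otherwise the more negative one is named as the lower; either member's reaction energy is a difference between the separate, relaxed molecules of the two sides: right-hand side less left-hand side; the conditions behind a free energy are an ideal gas at 1 atm for each molecule, and 298.15 K; a product that is one molecule has less free motion than the two reactants had, and only the free energy counts that loss of entropy. For the reaction energy in electronic energy the calculation returns -8.5 kcal/mol for the cyanomethyl member and -10.4 kcal/mol for the cyclobutyl member: the cyclobutyl member is lower in reaction energy by 1.9 kcal/mol. The reaction energies in free energy are 5.8 kcal/mol (the cyanomethyl member) and 4.4 kcal/mol (the cyclobutyl member); the two differ by 1.4 kcal/mol, with the cyclobutyl member the lower. Subtracting the cyanomethyl member's reaction energy from the cyclobutyl member's gives the energy of a formal exchange: the cyclobutyl member's reaction forwards, the cyanomethyl member's backwards. As the kind of energy changes, the cyanomethyl member's reaction energy shifts by +14.3 kcal/mol, the cyclobutyl member's by +14.8 kcal/mol; the difference was -1.9 kcal/mol and becomes -1.4 kcal/mol: a change of 0.5 kcal/mol. Within the class (242 counted pairs from 211 reactions), 0.4 kcal/mol is the median size of a difference's change, 14.5 kcal/mol that of a reaction energy's shift; in eight pairs out of ten the change is 0.9 kcal/mol or less; a lower member can be named in electronic energy in 177 pairs: in free energy the same member is lower in 162, the other in none, and the call is too close in 15; the pairs counted for the class include this pair. For a pair of the class that was not counted, the difference in electronic energy is kept as the estimate in free energy, with 0.9 kcal/mol either way covering eight cases out of ten; the lower member stays the lower in 162 of 177 pairs that can be ranked; for a single reaction energy the median shift is 14.5 kcal/mol: at least twice a difference's 0.4 kcal/mol; the 0.9 kcal/mol reflects how the differences scatter, not how accurate the harmonic treatment is. In this pair the difference changes by 0.5 kcal/mol, within the rule's 0.9 kcal/mol; the ranking is the same both times: the cyclobutyl member lies lower in electronic energy and in free energy.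

How often such an estimate holds was counted on some computed cases of the class; for further cases it may hold less often.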